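`COC(=O)[C:9]([CH2:8][C@H:3](OC)[CH:5]=[CH2:7])=[CH2:4]`

Question: what number is "the barrier" of this step, when a single saddle point can be quoted in several correct ways?

Six atoms, C3, C8, C9, C4, C7 and C5, make up the ring in which the bonds change: `COC(=O)[C:9]([CH2:8][C@H:3](OC)[CH:5]=[CH2:7])=[CH2:4]>>COC(=O)[C:9](=[CH2:8])[CH2:4][CH2:7]/[CH:5]=[CH:3]\OC`. The chain runs from C4 through C9, C8, C3 and C5 to C7, with the ester group on C9 and the methoxy group on C3. C7-C4 forms and C3-C8 breaks. In the same step, C5-C3 and C8-C9 each rise to a double bond, while C7-C5 and C9-C4 each drop to a single bond. As drawn, from left to right, this step is a Cope rearrangement. At the transition state, the ring of six atoms is a chair.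

How high is the barrier, how does its value depend on the kind of energy, and where does the count begin? Here, energies are given in electronic energy at ωB97M-V/def2-TZVP//B3LYP-D3(BJ)/def2-SVP in the gas phase and a barrier is counted from the reactant at its lowest located minimum, unless something else is named. On this footing the step has a barrier that comes to 32.1 kcal/mol above the reactant at its lowest located minimum, in electronic energy at ωB97M-V/def2-TZVP//B3LYP-D3(BJ)/def2-SVP in the gas phase.

The next kind of energy brings in zero-point vibration, and the step then has a barrier that comes to 31.4 kcal/mol above the reactant at its lowest located minimum, in electronic energy with zero-point energy at ωB97M-V/def2-TZVP//B3LYP-D3(BJ)/def2-SVP in the gas phase. Enthalpy comes after that, with a barrier that comes to 30.8 kcal/mol above the reactant at its lowest located minimum, in enthalpy at ωB97M-V/def2-TZVP//B3LYP-D3(BJ)/def2-SVP in the gas phase.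

The height that enters the rate of a step is the reversible work of carrying the molecule from the starting minimum to the saddle point at constant temperature and pressure. As the free energy of activation, the calculation finds a barrier that comes to 32.8 kcal/mol above the reactant at its lowest located minimum, in free energy (harmonic, 1 atm) at ωB97M-V/def2-TZVP//B3LYP-D3(BJ)/def2-SVP in the gas phase. The treatment of the low modes is the next choice, and it gives a barrier that comes to 32.3 kcal/mol above the reactant at its lowest located minimum, in free energy (low modes after Grimme, 1 atm) at ωB97M-V/def2-TZVP//B3LYP-D3(BJ)/def2-SVP in the gas phase.

The standard state remains. With the harmonic treatment the step has a barrier that comes to 32.8 kcal/mol above the reactant at its lowest located minimum, in free energy (harmonic, 1 M) at ωB97M-V/def2-TZVP//B3LYP-D3(BJ)/def2-SVP in the gas phase. With the other treatment of the low modes it has a barrier that comes to 32.3 kcal/mol above the reactant at its lowest located minimum, in free energy (low modes after Grimme, 1 M) at ωB97M-V/def2-TZVP//B3LYP-D3(BJ)/def2-SVP in the gas phase.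

From where is the barrier counted? One molecule reacts here, so the count starts from that molecule, and it offers two starting points: its lowest minimum and the minimum reached at the reactant end of the path. For the second, the step has a barrier that comes to 32.1 kcal/mol above the minimum at the reactant end of the path, in electronic energy at ωB97M-V/def2-TZVP//B3LYP-D3(BJ)/def2-SVP in the gas phase.

Where does the step lead? The step shows a reaction energy of -6.0 kcal/mol between the minima at the two ends of the path, in electronic energy at B3LYP-D3(BJ)/def2-SVP in the gas phase. It has a reaction energy of -4.7 kcal/mol between the minima at the two ends of the path, in electronic energy at ωB97M-V/def2-TZVP//B3LYP-D3(BJ)/def2-SVP in the gas phase.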